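`C1C[C:2](=[CH2:5])[C:4]1=[CH2:7].c1coc([C:9](c2ccco2)=[S:8])c1`

Bonds to make: C7-C9 and C5-S8, in the reaction `C1C[C:2](=[CH2:5])[C:4]1=[CH2:7].c1coc([C:9](c2ccco2)=[S:8])c1>>c1coc([C:9]2(c3ccco3)[CH2:7][C:4]3=[C:2](CC3)[CH2:5][S:8]2)c1`. As drawn, from left to right, this step is a hetero-Diels-Alder reaction of a diene with a thiocarbonyl compound.

The diene is `[CH2:7]=[C:4]1CC[C:2]1=[CH2:5]`, a cyclobutane ring with a methylene group on each of two neighbouring ring carbons. Those ring carbons are C2 and C4, joined by the single bond C4-C2. C2 carries the methylene carbon C5 through a double bond, and C4 carries the methylene carbon C7 through another. The remaining two ring positions are unlabelled methylene carbons. C5 and C7 are the ends of the diene, each bearing two hydrogens.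

The partner is `[S:8]=[C:9](c1ccco1)c1ccco1`. Its thiocarbonyl carbon C9 is double-bonded to S8 and carries two furan rings, each attached through the ring carbon next to its oxygen.

C7-C9 forms as a new carbon-carbon bond, and C5-S8 forms as a new carbon-sulfur bond. C9-S8 drops to a single bond. C7-C4 and C2-C5 each drop to a single bond, and C4-C2 rises to a double bond.

New in the product `c1coc([C:9]2(c3ccco3)[CH2:7][C:4]3=[C:2](CC3)[CH2:5][S:8]2)c1` is a six-membered ring of C9, C7, C4, C2, C5 and S8, whose one double bond, C4-C2, is shared with the four-membered ring. C9 now bears S8, C7 and the two furan rings, S8 links C9 and C5, and C5 and C7 are saturated methylene carbons.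

Both barriers start from the separated molecules; B3LYP-D3(BJ)/def2-SVP is the level of geometries, harmonic frequencies and energies alike; the gases are ideal, 1 atm each, 298.15 K; in this class two molecules meet at the saddle point. Three terms lead from the electronic barrier to the free energy of activation: zero-point energy, thermal enthalpy, and minus the temperature times the entropy, each as a change. A barrier of 21.2 kcal/mol in free energy stands beside this step's electronic barrier of 7.0 kcal/mol: the correction is +14.2 kcal/mol. At the saddle point the two partners travel and tumble as one body; the free motion that is lost shows in the entropy term, +13.8 kcal/mol by itself. +14.7 kcal/mol is the median correction over 148 of the class's steps, and +13.8 kcal/mol to +15.8 kcal/mol holds four in five of them; the step told here lies inside that range. Adding 14.7 kcal/mol to the electronic barrier of each of these steps gave the one in free energy to within 1.1 kcal/mol in at least four cases in five: the margin to keep. This step's own sum, 21.7 kcal/mol, misses the computed 21.2 kcal/mol by 0.5 kcal/mol: inside the margin.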